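Start with the drawing of the reactant, `[H]/N=C(\C#N)[O:1][CH2:4][CH3:7]`. O1 carries on one side an imine carbon that also bears a cyano group, and on the other side an ethyl group. C4 is the methylene carbon of that ethyl group, attached to O1, and H4 is one of its hydrogens. C7 is the terminal methyl carbon. The products are `[H]/N=C(\C#N)[O+:1]=[CH-:4]` and methane, `[CH4:7]`. So the methyl group leaves C4 and takes a hydrogen of the same carbon with it. C7-C4 breaks, C4-H4 breaks and C7-H4 forms. The three reacting atoms C4, C7 and H4 make up a ring of three atoms at the transition state. What stays is a C4 with only one hydrogen and O1 as neighbours, drawn with a double bond to a positively charged O1 and a negative charge on C4.

What would one expect from these structures alone? The forecaster reasoned that two strong bonds are given up while only one is made. It reasoned that O1 would support the bare C4 and that the cyanoimine part would scarcely reach it. The forecaster also thought that the reverse step, putting C4 back into a bond of methane, should need a climb of its own, so the forward barrier was expected to be very costly. The forecaster concluded that a step with such a balance should have a late transition state with the methyl group largely detached. On the sequence, the forecaster pictured C7-C4 loosening to begin with, then H4 being pulled off C4, and it expected H4 to settle on C7 only at the end. The forecaster expected that the travel of H4 would be one continuous movement over one saddle, with no hidden resting place.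

Now follow the path. Two conventions are needed: barriers are counted from the minimum at the reactant end of the path; unless something else is named they are given in electronic energy, in the gas phase, at B3LYP-D3(BJ)/def2-SVP; and by bond order is meant the Wiberg bond order in the IAO basis, by charge the IAO charge.

Look at the three-atom ring where the stretch of bond changes opens, and at where the methyl carbon stands relative to C4 and H4. The calculation gives that at 1% of the stretch of the path in which the bonds change the electronic energy at B3LYP-D3(BJ)/def2-SVP in the gas phase is 61.8 kcal/mol above the minimum at the reactant end of the path, with C7-H4 at 2.02 Å (bond order 0.01), C4-H4 at 1.09 Å (0.93), C7-C4 at 2.11 Å (0.90).

Where is the top? The calculation finds that the transition state comes at 34% of the stretch of the path in which the bonds change. On that position, the blind forecast that the transition state would be late does not hold: judged by how far the bond changes have come, the transition state is central.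

The height of the top is the next question. The calculation gives a barrier of 93.3 kcal/mol in electronic energy above the minimum at the reactant end of the path at B3LYP-D3(BJ)/def2-SVP in the gas phase. With the second functional on the same geometry it gives a barrier of 95.8 kcal/mol in electronic energy above the minimum at the reactant end of the path at ωB97M-V/def2-TZVP//B3LYP-D3(BJ)/def2-SVP in the gas phase. As for the estimate, the blind forecast of 90.0 kcal/mol for the barrier in electronic energy above the minimum at the reactant end of the path at B3LYP-D3(BJ)/def2-SVP in the gas phase came out 3.3 kcal/mol too low.

Beyond the top, the thing to watch is which carbon now holds H4 and what remains between the two carbons. The calculation shows that at 49% of the stretch of the path in which the bonds change the electronic energy at B3LYP-D3(BJ)/def2-SVP in the gas phase is 91.6 kcal/mol above the minimum at the reactant end of the path, with C7-H4 at 1.15 Å (bond order 0.68), C4-H4 at 1.48 Å (0.27), C7-C4 at 2.39 Å (0.29).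

Do the two bonds to H4 change one by one? On the sequence, the blind forecast that C4-H4 would change before C7-H4 along the path stays open: the calculation does not settle it.

That leaves the shape of the whole path, where the forecast that the path would run in one stage holds: the path runs in one stage.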